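I start at the bond between a carbonyl carbon and a nitrogen that carries an aromatic ring. The step, each time, is a rotation about the carbon-nitrogen bond in an N-aryl amide. The drawing stays the same from start to end, and every bond is kept. The energies and structures were obtained with OrbMol v2, which is a neural network potential. I take the molecules in turn.

Case A comes first: `Cc1[c:5]([N:1]([CH3:4])[C:3](COc2onc(c2C)C(F)(F)F)=[O:2])c(C)ccc1`. Its carbonyl carbon C3 holds O2 and a methylene group. That methylene leads through an oxygen to an isoxazole ring with methyl and trifluoromethyl groups. N1 holds the methyl carbon C4 and the benzene carbon C5. Both ring carbons flanking C5 carry methyl groups. C4 and C5 of case A trade places: C4 is on the side of O2 in the form it leaves, C5 in the form it reaches.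

Then case B: `c1cccc(-n2c(cc[c:8](c2)[NH:10][C:9]([CH2:6]C2CCCCC2)=[O:11])=O)c1`. C9 holds O11 and the methylene carbon C6, which leads to a cyclohexane ring. N10 holds H10 and C8, a carbon of a pyridone ring. The ring nitrogen of that pyridone carries a phenyl group. In the form it leaves C8 of case B stands on the side of O11, and in the form it reaches H10 does.

Last, case C: `O[C@@H](CCc1[c:12](nccc1)[NH:15][C:14](=[O:16])C)c1cc(ccc1)OC`. C14 holds O16 and a methyl group. N15 holds H15 and C12, a pyridine carbon bonded to the ring nitrogen. The neighbouring ring carbon carries a chain of methylene groups. That chain ends at a carbon bearing a hydroxyl group and a methoxyphenyl ring. H15 and C12 of case C trade places: H15 is on the side of O16 in the form it leaves, C12 in the form it reaches.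

I compare the nitrogens. Case A has a methyl group on its amide nitrogen, while cases B and C each have a hydrogen there. The molecules differ in more than the groups next to the axis. How do these barriers rank?

I follow the axis through each path. C3-N1 of case A is 1.35 Å in the form it leaves, 1.43 Å at the saddle and 1.36 Å in the form it reaches. C9-N10 of case B goes from 1.37 Å in the form it leaves to 1.46 Å in the transition state and to 1.38 Å in the form it reaches. C14-N15 of case C is 1.39 Å in the form it leaves, 1.46 Å at the saddle and 1.38 Å in the form it reaches. I check the neighbouring bonds too. A turn about C9-C6 of case B comes with the motion. A turn about N10-C8 of case B comes with the motion. The group joined through C12-N15 of case C turns as well. OrbMol v2 stands in for ωB97M-V/def2-TZVPD. Now I turn to the energies.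

The zero is the starting form, in gas-phase electronic energy. I read off a saddle point 22.2 kcal/mol above the start for case A. Each barrier comes from one starting conformer only. The step of case A ends 3.3 kcal/mol above its start. Next comes a 17.0 kcal/mol barrier for case B. The end of case B lies 1.1 kcal/mol above the start. Then I note a climb of 12.0 kcal/mol to the saddle point for case C. The end of case C lies at 0.7 kcal/mol against the start, which counts as level. Each molecule has one located saddle point here, and more may exist. I set the barriers side by side. From the lowest barrier to the highest the order is case C, case B, case A.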